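Student: When this small ring opens along its carbon-nitrogen edge, where on the path does the energy go up, and how high does it get?

Let us start with what the drawing shows. The reactant `COC(=O)[N:6]1[O:3][CH2:4]1` holds a three-membered ring made of N6, O3 and C4. C4 is a methylene carbon and carries nothing but its two hydrogens. N6 carries the carbonyl carbon of a methyl ester group, so the ring nitrogen is part of a carbamate. O3 has no substituent outside the ring. In the product `CO/C([O-])=[N:6]\[O+:3]=[CH2:4]` the ring is gone. C4-N6 breaks, while the bond between N6 and O3 is kept. C4-O3 rises to a double bond, O3 is drawn with a positive charge, N6 is drawn doubly bonded to the former carbonyl carbon, and the former carbonyl oxygen is drawn with a negative charge.

A forecaster who saw only these structures reasoned as follows. It thought that the ester group would take up the negative charge that builds on N6. The forecaster judged that the charge-separated product, with nothing around it to help and no alkyl groups on the methylene end, would lie above the reactant, so the transition state should come late. The forecaster pictured the stretching of the bond and the turning of the methylene as a demanding motion, and it reasoned that the ester would ease the barrier while the charge-separated product would keep it up. The forecaster assumed that stretching and turning would go along one coordinate through one transition state, so it expected one stage.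

Now follow the calculated path. Two conventions come before any number: the level is B3LYP-D3(BJ)/def2-SVP in the gas phase and the energies are given in electronic energy, unless something else is named; a barrier is counted from the minimum at the reactant end of the path. Likewise, the charges are IAO charges and the bond orders are of Wiberg's kind, in the IAO basis.

Look at the ring edge between carbon and nitrogen near the reactant end: at 3% of the stretch of the path in which the bonds change the electronic energy at B3LYP-D3(BJ)/def2-SVP in the gas phase is 5.1 kcal/mol above the minimum at the reactant end of the path, with C4-N6 at 1.47 Å (bond order 0.95). The thing to watch next is the same bond further on, with its length, its bond order and the energy beside them. Closer to the top of the path, at 76% of that stretch the energy is 39.1 kcal/mol, with C4-N6 at 1.94 Å (bond order 0.60).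

Where does the top itself lie? In the calculation, the transition state comes at 101% of the stretch of the path in which the bonds change. On this question of position, the blind forecast that the transition state would be late holds: judged by how far the bond changes have come, the transition state is late.

How high is the top? The path's own level yields a barrier in electronic energy above the minimum at the reactant end of the path at B3LYP-D3(BJ)/def2-SVP in the gas phase that comes to 43.0 kcal/mol. A single-point energy on the same geometries gives a barrier in electronic energy above the minimum at the reactant end of the path at ωB97M-V/def2-TZVP//B3LYP-D3(BJ)/def2-SVP in the gas phase that comes to 46.6 kcal/mol. Set against the first of these values, the blind forecast of 38.0 kcal/mol for the barrier in electronic energy above the minimum at the reactant end of the path at B3LYP-D3(BJ)/def2-SVP in the gas phase lies 5.0 kcal/mol under the calculated value.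

That leaves the shape of the path. The blind forecast that the path would run in one stage holds: the path runs in one stage.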